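`[CH:7]1=[CH:9][CH2:2][NH:3][NH:1]1`

Student: if I quote a barrier for this ring opening, how far does the number depend on the level I name with it?

Tutor: Start with the ring of atoms in which the bonds change. At the saddle point the reacting atoms N1, N3, C2, C9 and C7 form a ring of five atoms. The reactant is `[CH:7]1=[CH:9][CH2:2][NH:3][NH:1]1`, and the whole step is `[CH:7]1=[CH:9][CH2:2][NH:3][NH:1]1>>[H]/[N:1]=[NH+:3]/[CH2-:2].[CH:7]#[CH:9]`. Read off what must happen. C2-C9 breaks. N1-C7 breaks as well. That sets C7 and C9 free as one fragment, `[CH:7]#[CH:9]`, in which C9-C7 rises to a triple bond. The other three atoms stay linked as C2, N3, N1 and leave as `[H]/[N:1]=[NH+:3]/[CH2-:2]`, where N3-N1 rises to a double bond, N3 is drawn with a positive charge and C2 with a negative one. So two ring bonds are cut and two molecules come out of one.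

The saddle point and the minima on both sides of it were optimised at B3LYP-D3(BJ)/def2-SVP; each other level is a single point on those geometries. What stays open can be put as questions. How high is the climb to the saddle point at the geometry's own level? What do the other two levels make of the same climb? And what is the energy between the two ends of the path at each of them?

Before any energy, a word on convention: unless something else is named, an energy here is an electronic energy at B3LYP-D3(BJ)/def2-SVP in the gas phase, and a barrier is counted from the minimum at the reactant end of the path.

For the climb, on the geometries optimised at B3LYP-D3(BJ)/def2-SVP, the saddle point's and those of the minima on both sides, the barrier in electronic energy above the minimum at the reactant end of the path in the gas phase comes to 72.4 kcal/mol at B3LYP-D3(BJ)/def2-SVP, 74.3 kcal/mol at M06-2X/def2-TZVP and 76.2 kcal/mol at ωB97M-V/def2-TZVP.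

Now the two ends of the path, in the same order of levels. The optimisation level yields a reaction energy in electronic energy between the minima at the two ends of the path at B3LYP-D3(BJ)/def2-SVP in the gas phase that comes to 61.9 kcal/mol. Next comes a reaction energy in electronic energy between the minima at the two ends of the path at M06-2X/def2-TZVP//B3LYP-D3(BJ)/def2-SVP in the gas phase that comes to 62.8 kcal/mol. The third level has a reaction energy in electronic energy between the minima at the two ends of the path at ωB97M-V/def2-TZVP//B3LYP-D3(BJ)/def2-SVP in the gas phase that comes to 64.6 kcal/mol.

That leaves your question itself, the distance of each single-point barrier from that of the geometry's own level. For the one, set against B3LYP-D3(BJ)/def2-SVP, M06-2X/def2-TZVP//B3LYP-D3(BJ)/def2-SVP raises the barrier, counted from the minimum at the reactant end of the path, by 1.9 kcal/mol, both in electronic energy in the gas phase. For the other, set against B3LYP-D3(BJ)/def2-SVP, ωB97M-V/def2-TZVP//B3LYP-D3(BJ)/def2-SVP raises the barrier, counted from the minimum at the reactant end of the path, by 3.9 kcal/mol, both in electronic energy in the gas phase.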